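`C/[N:3]=[C:2](\O)[C:6](C)=[CH2:5]`

One bond has to be made: C5-N3 forms, and with it a chain becomes a ring. No bond is broken outright. In the reactant `C/[N:3]=[C:2](\O)[C:6](C)=[CH2:5]` the nitrogen N3 is doubly bonded to C2, which bears the hydroxyl group, and C2 is singly bonded to C6, which bears a methyl group and the methylene end C5.

What happens to the bonds in between? C6-C5 drops to a single bond. C2-N3 drops to a single bond. C2-C6 rises to a double bond. The product `C[N:3]1[CH2:5][C:6](C)=[C:2]1O` therefore holds its one double bond inside the new ring, between the carbon with the hydroxyl group and the carbon with the methyl group.

What does the saddle point look like? The reacting atoms N3, C2, C6 and C5 form a ring of four atoms there. The saddle point and the minima on both sides of it were optimised at B3LYP-D3(BJ)/def2-SVP, and each other level named below is a single point on those geometries.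

How are the energies counted? By this convention: what follows is electronic energy at B3LYP-D3(BJ)/def2-SVP in the gas phase wherever nothing else is named, with each barrier counted from the minimum at the reactant end of the path.

How high is the climb, and how much does the number move when the level changes? Going from one level to the next, on the geometries optimised at B3LYP-D3(BJ)/def2-SVP, the saddle point's and those of the minima on both sides, the barrier in electronic energy above the minimum at the reactant end of the path in the gas phase comes to 50.6 kcal/mol at B3LYP-D3(BJ)/def2-SVP, 50.3 kcal/mol at B3LYP/def2-SVP and 53.0 kcal/mol at M06-2X/def2-TZVP.

Where does the product end of the path lie? At the geometry's own level the calculation gives a reaction energy of 22.7 kcal/mol in electronic energy between the minima at the two ends of the path at B3LYP-D3(BJ)/def2-SVP in the gas phase. With the dispersion term left out it gives a reaction energy of 22.3 kcal/mol in electronic energy between the minima at the two ends of the path at B3LYP/def2-SVP//B3LYP-D3(BJ)/def2-SVP in the gas phase. The third level gives a reaction energy of 21.1 kcal/mol in electronic energy between the minima at the two ends of the path at M06-2X/def2-TZVP//B3LYP-D3(BJ)/def2-SVP in the gas phase.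

What does the dispersion term do to the barrier of this ring closure? According to the calculation, at B3LYP-D3(BJ)/def2-SVP, in electronic energy, the D3(BJ) dispersion term moves the barrier, counted from the minimum at the reactant end of the path, by 0.2 kcal/mol, which counts as about the same.

And what does the change to the third level do? Here, set against B3LYP-D3(BJ)/def2-SVP, M06-2X/def2-TZVP//B3LYP-D3(BJ)/def2-SVP raises the barrier, counted from the minimum at the reactant end of the path, by 2.4 kcal/mol, both in electronic energy in the gas phase.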